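The forecaster thought first of a ring closure along a four-carbon chain. In the reactant `C/[C:4](N)=[CH:1]/[C:5](O)=[CH:6]\C` the atoms C4, C1, C5 and C6 stand in a row, with double bonds drawn at both ends of the row and a single bond in the middle. C4 bears a methyl group and the amino group, C5 bears the hydroxyl group, and C6 bears a methyl group. In the product `C[C@:4]1(N)[CH:1]=[C:5](O)[C@@H:6]1C` the same four atoms make up a four-membered ring. C4-C6 forms. C4-C1 drops to a single bond, and so does C5-C6, while C5-C1 rises to a double bond. In the drawn structures a single bond is made and none is broken.

The forecaster reasoned that the small ring would cost energy that the open chain does not pay. It reasoned further that the amino group would lose its conjugation once C4 becomes a saturated ring carbon, while the hydroxyl group would keep its place on the remaining double bond. The closure was therefore expected to cost energy overall. The forecaster inferred that the transition state should lie toward the product side, with the two chain ends already close to each other. The forecaster argued that the substituents on both chain ends would make the twisting motion harder than in an unsubstituted chain. It reasoned that the amino group on C4 would ease the reverse opening and should thereby hinder the closure, but this argument is mistaken: such a donor eases the opening by turning outward, whereas here it turns inward, and an easier opening does not by itself raise the barrier to closure. From these points the forecaster expected a barrier above that of a bare chain of this kind.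

On the course of the reaction the calculation gives a plain answer: the path runs in one stage. The reacting atoms form a ring of four atoms at the transition state. For the geometry there, the calculation gives a C4-C6 distance of 2.31 Å at the transition state, and at the far end it gives a C4-C6 distance of 1.61 Å at the product end of the path. A word on definitions is needed next: by bond order is meant the Wiberg bond order in the IAO basis, by charge the IAO charge, at B3LYP-D3(BJ)/def2-SVP. The calculation finds a bond order of 0.45 for C4-C6 at the transition state, and C4-C6 has covered 47% of the way to its product bond order. Along the former chain it gives a bond order of 1.24 for C5-C6, a bond order of 1.54 for C5-C1 and a bond order of 1.18 for C4-C1. The charges on the two chain ends can be read at two points of the path. The calculation starts with C4 with a charge of 0.15 e at the reactant end of the path and C6 with a charge of -0.26 e. At the saddle point it gives C4 with a charge of 0.20 e at the transition state and C6 with a charge of -0.28 e.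

The energies need a convention: unless something else is named, an energy here is an electronic energy at M06-2X/def2-TZVP on geometries from B3LYP-D3(BJ)/def2-SVP in the gas phase, and a barrier is counted from the minimum at the reactant end of the path. For the closure as a whole the calculation gives a reaction energy of 14.5 kcal/mol in electronic energy between the minima at the two ends of the path at M06-2X/def2-TZVP//B3LYP-D3(BJ)/def2-SVP in the gas phase. As to the climb, on this one geometry the barrier in electronic energy above the minimum at the reactant end of the path in the gas phase comes to 49.6 kcal/mol at B3LYP-D3(BJ)/def2-SVP, 52.1 kcal/mol at ωB97M-V/def2-TZVP and 53.9 kcal/mol at M06-2X/def2-TZVP.

The guesses can now be taken one at a time. On the forming bond, the blind forecast of 2.17 Å for C4-C6 at the transition state came out 0.14 Å too short, which counts as a hit. On the place of the saddle point along the path, the blind forecast that the transition state would be late does not hold: this is a central transition state. On the energy, the blind forecast of 42.0 kcal/mol for the barrier in electronic energy above the minimum at the reactant end of the path at M06-2X/def2-TZVP//B3LYP-D3(BJ)/def2-SVP in the gas phase came out 11.9 kcal/mol too low.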